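Bonds to account for in `C[C:3]1=[CH:9][C@H:5](c2ccccc2)[S:7](=O)(=O)[CH2:6]1>>C[C:3](/[CH:9]=[CH:5]\c1ccccc1)=[CH2:6].O=[S:7]=O`: C5-S7 and C6-S7 break, and S7 leaves with its two oxygens as sulfur dioxide. The starting molecule is a sulfone, a five-membered ring of four carbons and one sulfur, with one carbon-carbon double bond in the ring. Reading the ring from the sulfur: S7 is joined to C5 and C6, C5 is joined to C9, C9 is double-bonded to C3, and C3 is joined to C6. Next, the substituents. C3 carries a methyl group, right next to the ring double bond's other carbon, C9, which has one hydrogen. C5 carries a phenyl group and one hydrogen, and it is the ring's stereocentre. C6 is a methylene group sitting between S7 and C3. As for the carbon skeleton, C9-C3 drops to a single bond, while C5-C9 and C3-C6 each rise to a double bond. The new thing in the open-chain diene is that pair of double bonds: C6 is now a terminal methylene end, and the double bond at C5 and C9 has the (Z) form.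

The numbers of 34 reactions of our own computing, each, as drawn, a cheletropic loss of sulfur dioxide from a 3-sulfolene to a diene, stand together on a card (a summary in numbers, counted over reactions of one class) of this reaction's class; they all start from a 2-methyl-3-sulfolene with a group at position 3, or a 2-phenyl-3-sulfolene with a group at position 3 or 4; of each the card counts the path that forms the new stereogenic double bond in the (Z) form. Electronic energies throughout, at ωB97M-V/def2-TZVP//B3LYP-D3(BJ)/def2-SVP in the gas phase; barriers are measured from the minimum at the reactant end of the path. From 31.9 kcal/mol to 37.2 kcal/mol run the middle eight tenths of the card's barriers; the median of all is 33.0 kcal/mol. The card checks itself: one member is left out and estimated by the median of the rest, and so each in turn; the mean miss is 1.5 kcal/mol, and 74% of the members are met within two kcal/mol. This reaction's own estimate, made without it, is 32.9 kcal/mol. This reaction's own calculation finds a barrier of 34.9 kcal/mol. This reaction's barrier falls inside the span of eight of ten of the card's barriers. At 2.0 kcal/mol too low, the estimate's miss is larger than the card's mean error of 1.5 kcal/mol. The two breaking bonds go by length on the card: the shorter of each reaction with the shorter ones, the longer with the longer; at the saddle point, eight of ten of the card's reactions show the shorter breaking bond (C6-S7 here) at 2.17 Å to 2.29 Å; estimate 2.21 Å, calculation 2.16 Å; eight of ten of the card's reactions show the longer breaking bond (C5-S7 here) at 2.36 Å to 2.52 Å; estimate 2.41 Å, calculation 2.56 Å.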